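At the reactant end of the path, every bond stands as drawn in the two partners. One is `FC(F)(F)[C:9]#[N+:3][S-:6]`: a chain of three atoms, C9, N3 and S6, with a trifluoromethyl group on C9, a triple bond between C9 and N3, a formal positive charge on N3 and a formal negative charge on S6. The other is `C1C[C:8](=[O:7])C1`, a four-membered ring in which the carbon C8 bears O7 through a double bond. The step as drawn runs `FC(F)(F)[C:9]#[N+:3][S-:6].C1C[C:8](=[O:7])C1>>FC(F)(F)[C:9]1=[N:3][S:6][C:8]2(CCC2)[O:7]1`. As drawn, from left to right, this step is a 1,3-dipolar cycloaddition of a nitrile sulfide to a carbonyl group.

Reading the two sides against each other, two bonds form: C9-O7 joins the end carbon of the chain to the oxygen, and S6-C8 joins the sulfur to the ring carbon. O7-C8 drops to a single bond. C9-N3 is drawn triple on the left and double on the right. The atoms N3 and S6 stay bonded on both sides, and the trifluoromethyl group stays on C9. The product side holds a five-membered ring, and that ring shares one carbon with the four-membered ring.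

The level is B3LYP-D3(BJ)/def2-SVP in the gas phase and the energies are given in electronic energy, unless something else is named; a barrier is counted from the complex of the two partners. By bond order is meant the Wiberg bond order in the IAO basis, by charge the IAO charge.

The distances to look at are those from C9 to O7 and from S6 to C8. In the calculation, 3% into the stretch of the path in which the bonds change, the electronic energy at B3LYP-D3(BJ)/def2-SVP in the gas phase stands at 6.1 kcal/mol above the complex of the two partners; C9-O7 is 2.28 Å long (bond order 0.07), S6-C8 is 3.07 Å long (0.06).

Where on the path does the transition state lie? The transition state comes at 37% of the stretch of the path in which the bonds change. What lengths and bond orders do C9-O7 and S6-C8 have there? 37% into the stretch of the path in which the bonds change, the electronic energy at B3LYP-D3(BJ)/def2-SVP in the gas phase stands at 13.3 kcal/mol above the complex of the two partners; C9-O7 is 1.87 Å long (bond order 0.36), S6-C8 is 2.76 Å long (0.27). How high is this saddle point? The calculation gives a barrier in electronic energy above the complex of the two partners at B3LYP-D3(BJ)/def2-SVP in the gas phase that comes to 13.3 kcal/mol. Beside it stands a barrier in electronic energy above the complex of the two partners at ωB97M-V/def2-TZVP//B3LYP-D3(BJ)/def2-SVP in the gas phase that comes to 13.4 kcal/mol. How far have the bond changes come at that point? Judged by how far the bond changes have come at the transition state, 31% on average (under 40% early, over 60% late), the transition state is early; the per cent of the stretch says where it lies on the way, which is another measure. Along the path the bonds change in one stage.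

Toward the product side, the bonds to read are again C9-O7 and S6-C8. On the computed path, 99% into the stretch of the path in which the bonds change, the electronic energy at B3LYP-D3(BJ)/def2-SVP in the gas phase stands at 22.2 kcal/mol below the complex of the two partners; C9-O7 is 1.37 Å long (bond order 1.03), S6-C8 is 2.06 Å long (0.86). The point at 99% of that stretch is not the path's end: its energy stands 5.4 kcal/mol above the minimum at the product end of the path. For the step as a whole, the calculation finds a reaction energy in electronic energy between the minima at the two ends of the path at B3LYP-D3(BJ)/def2-SVP in the gas phase that comes to -27.6 kcal/mol. On the same geometries the more reliable ωB97M-V/def2-TZVP gives this step a reaction energy of -38.7 kcal/mol.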